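Student: In `CC[C:6]#[N+:9][O-:1].C[N:5](C)/[CH:7]=[CH:3]/C=O>>CC[C:6]1=[N:9][O:1][C@@H:3](C=O)[C@@H:7]1[N:5](C)C`, which bonds have to be made and broken, and what do the two sides look like?

Tutor: Two bonds have to be made, C6-C7 and O1-C3, and no bond has to break outright. The step drawn here, read from left to right, is a 1,3-dipolar cycloaddition of a nitrile oxide to an alkene. On the left stands `CC[C:6]#[N+:9][O-:1]`, with an ethyl group on C6, a triple bond from C6 to N9, and O1 on N9; N9 bears a formal plus charge and O1 a formal minus charge. Its partner is `C[N:5](C)/[CH:7]=[CH:3]/C=O`, a chain with the trans double bond C7-C3. There C7 carries a hydrogen and the dimethylamino group through N5, and C3 carries a hydrogen and an aldehyde group. On the right stands `CC[C:6]1=[N:9][O:1][C@@H:3](C=O)[C@@H:7]1[N:5](C)C`, one neutral molecule with a five-membered ring. Its ring runs through O1, N9, C6, C7 and C3 and back to O1. C6-N9 is drawn as a double bond on this side, against the triple bond on the left. C7-C3 drops to a single bond. The formal charges on N9 and O1 are gone. C3 and C7 are stereocentres in the product, each drawn with a defined configuration.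

Both levels are run on one set of geometries, from B3LYP-D3(BJ)/def2-SVP; a reaction energy is the difference between the separate, relaxed molecules of the two sides; electronic energies in the gas phase are used throughout. This step's reaction energy is -25.8 kcal/mol at B3LYP-D3(BJ)/def2-SVP and -35.8 kcal/mol at ωB97M-V/def2-TZVP; the shift is -10.0 kcal/mol. Among the 1,539 steps counted for this class, the median shift is -7.2 kcal/mol and eight of ten fall between -9.6 kcal/mol and -5.8 kcal/mol; this step, one of those counted, lies under that span. For a further step in this class, take 7.2 kcal/mol off its reaction energy at B3LYP-D3(BJ)/def2-SVP to estimate the one at ωB97M-V/def2-TZVP, usually to within 2.4 kcal/mol, as far as that span reaches from the median; such a margin covers the move from one level to the other and says nothing of the error left at the second. For this step the rule yields -25.8 kcal/mol less 7.2 kcal/mol, that is -33.0 kcal/mol; the calculation at ωB97M-V/def2-TZVP has -35.8 kcal/mol, 2.8 kcal/mol away, outside the margin.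

How often such an estimate holds was counted on some computed cases of the class; for further cases it may hold less often.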